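The question is how high the barrier for adding `[H][H]` across `[H]/[N:8]=[C:6](\C)[CH:9]=[C:2]=C` to give `C=C/C=C(/C)N` comes out at several levels of theory, and how far those numbers lie from the level of the geometry.

Two bonds form, C2-Ha and N8-Hb, and one breaks, Hb-Ha. In the drawn reactant C6 carries a methyl group and a double bond to N8, N8 bears one hydrogen, and C2 stands between C9 and a methylene end with a double bond to each. On the way to the product C6-N8 drops to a single bond, C9-C2 drops to a single bond, and C6-C9 rises to a double bond, while C2 stays doubly bonded to the methylene end. At the saddle point the reacting atoms form a ring of six atoms: Ha, Hb, N8, C6, C9 and C2.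

The saddle point and the minima on both sides were optimised at B3LYP-D3(BJ)/def2-SVP in the gas phase; each other level in this answer is a single point on those structures. How high is the barrier at the level of the geometry, what do the other levels give, and what is the shift for each?

Energies are given in electronic energy at B3LYP-D3(BJ)/def2-SVP in the gas phase, unless something else is named, and a barrier is counted from the separated molecules. The calculation gives the step a barrier of 23.1 kcal/mol in electronic energy above the separated molecules at B3LYP-D3(BJ)/def2-SVP in the gas phase. Next comes a barrier of 25.9 kcal/mol in electronic energy above the separated molecules at B3LYP/def2-SVP//B3LYP-D3(BJ)/def2-SVP in the gas phase. Turning to the third level, the step has a barrier of 30.8 kcal/mol in electronic energy above the separated molecules at M06-2X/def2-TZVP//B3LYP-D3(BJ)/def2-SVP in the gas phase. The fourth level gives it a barrier of 29.9 kcal/mol in electronic energy above the separated molecules at ωB97M-V/def2-TZVP//B3LYP-D3(BJ)/def2-SVP in the gas phase.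

Now the shifts against the level of the geometry, in the same order of levels. At B3LYP-D3(BJ)/def2-SVP, in electronic energy, the D3(BJ) dispersion term lowers the barrier, counted from the separated molecules, by 2.7 kcal/mol. For the third level, in electronic energy in the gas phase, the change from B3LYP-D3(BJ)/def2-SVP to M06-2X/def2-TZVP//B3LYP-D3(BJ)/def2-SVP raises the barrier, counted from the separated molecules, by 7.7 kcal/mol. For the fourth, in electronic energy in the gas phase, the change from B3LYP-D3(BJ)/def2-SVP to ωB97M-V/def2-TZVP//B3LYP-D3(BJ)/def2-SVP raises the barrier, counted from the separated molecules, by 6.8 kcal/mol.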